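Question: for the rearrangement `C=[C:4]([C:7](O)=[O:6])[NH:5]N>>C=[C:4]1[O:6][C@:7]1(O)[NH:5]N`, how high is the barrier, and how does the number differ among the levels applied to the same set of optimised structures?

Answer. The bonds come first. N5-C7 forms and C4-O6 forms, while N5-C4 breaks. C7-O6, drawn as the carbonyl double bond of the acid group in the reactant, drops to a single bond in the product. In the reactant `C=[C:4]([NH:5]N)[C:7](=[O:6])O`, C4 is the substituted carbon of the terminal alkene; it carries the hydrazine nitrogen N5 and the carboxyl carbon C7. In the product `C=[C:4]1[O:6][C@:7]1(O)[NH:5]N`, N5 has left C4 and is attached to C7, and O6 bridges C4 and C7. The product therefore contains a three-membered ring made of C4, O6 and C7, with the methylene group still double-bonded to C4, and with the hydroxyl group and the hydrazine group both on C7.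

The reacting atoms are N5, C4, C7 and O6, and at the saddle point they form a ring of four atoms. The nitrogen group passes from one carbon to its neighbour while the oxygen reaches across in the opposite sense.

Three things are open. How high is the barrier at the level where the structures were optimised? What does each other level give as single points on those structures? By how much does each differ from the starting value?

A convention is needed for the energies: unless something else is named, an energy here is an electronic energy at B3LYP-D3(BJ)/def2-SVP in the gas phase, and a barrier is counted from the minimum at the reactant end of the path. The saddle point and the two minima were located at B3LYP-D3(BJ)/def2-SVP, and every other level is a single point on those structures.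

For the climb from `C=C(NN)C(=O)O` to the saddle point, the calculation finds a 95.5 kcal/mol barrier in electronic energy above the minimum at the reactant end of the path at B3LYP-D3(BJ)/def2-SVP in the gas phase. The same functional name with the dispersion term left off comes next, with a 94.8 kcal/mol barrier in electronic energy above the minimum at the reactant end of the path at B3LYP/def2-SVP//B3LYP-D3(BJ)/def2-SVP in the gas phase. Then come the two levels with the other basis set. One yields a 99.7 kcal/mol barrier in electronic energy above the minimum at the reactant end of the path at M06-2X/def2-TZVP//B3LYP-D3(BJ)/def2-SVP in the gas phase. The remaining one yields a 96.7 kcal/mol barrier in electronic energy above the minimum at the reactant end of the path at ωB97M-V/def2-TZVP//B3LYP-D3(BJ)/def2-SVP in the gas phase.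

The reaction energies are taken in the same order. The step from `C=C(NN)C(=O)O` to `C=C1O[C@]1(O)NN` has a reaction energy of 47.5 kcal/mol in electronic energy between the minima at the two ends of the path at B3LYP-D3(BJ)/def2-SVP in the gas phase. The second level in the series has a reaction energy of 46.5 kcal/mol in electronic energy between the minima at the two ends of the path at B3LYP/def2-SVP//B3LYP-D3(BJ)/def2-SVP in the gas phase. The third has a reaction energy of 41.8 kcal/mol in electronic energy between the minima at the two ends of the path at M06-2X/def2-TZVP//B3LYP-D3(BJ)/def2-SVP in the gas phase. The fourth has a reaction energy of 42.8 kcal/mol in electronic energy between the minima at the two ends of the path at ωB97M-V/def2-TZVP//B3LYP-D3(BJ)/def2-SVP in the gas phase.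

Now the shifts of the barrier. Set against B3LYP-D3(BJ)/def2-SVP, B3LYP/def2-SVP//B3LYP-D3(BJ)/def2-SVP moves the barrier, counted from the minimum at the reactant end of the path, by 0.8 kcal/mol, which counts as about the same, both in electronic energy in the gas phase. Set against B3LYP-D3(BJ)/def2-SVP, M06-2X/def2-TZVP//B3LYP-D3(BJ)/def2-SVP raises the barrier, counted from the minimum at the reactant end of the path, by 4.2 kcal/mol, both in electronic energy in the gas phase. Set against B3LYP-D3(BJ)/def2-SVP, ωB97M-V/def2-TZVP//B3LYP-D3(BJ)/def2-SVP raises the barrier, counted from the minimum at the reactant end of the path, by 1.2 kcal/mol, both in electronic energy in the gas phase.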